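Look at the two molecules with me before any energy is mentioned. The diene is `C=C/C=C/[c:1]1o[cH:3][cH:2][cH:9]1`, a five-membered ring with one oxygen; C1 carries a butadienyl chain, while C3, on the other side of the oxygen, carries only hydrogen. Its partner is `N#C/[CH:4]=[CH:8]/C#N`, where C4 and C8 each bear a cyano group. What has to happen? C1-C4 forms and C3-C8 forms, C1-C9, C2-C3 and C4-C8 each drop to a single bond, and C9-C2 rises to a double bond. At the transition state the reacting atoms form a ring of six atoms, and the product is `C=C/C=C/[C@]12C=C[C@H](O1)[C@@H](C#N)[C@@H]2C#N`.

Now you ask: how high is the barrier? That question hides others. Which kind of energy do you mean, and which level of theory? A convention comes before any answer: unless something else is named, an energy here is an electronic energy at ωB97M-V/def2-TZVP on geometries from B3LYP-D3(BJ)/def2-SVP in the gas phase, and a barrier is counted from the separated molecules.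

With that settled, the saddle point stands at a 14.9 kcal/mol barrier in electronic energy above the separated molecules at ωB97M-V/def2-TZVP//B3LYP-D3(BJ)/def2-SVP in the gas phase. What does zero-point energy do to it? You get a 16.3 kcal/mol barrier in electronic energy with zero-point energy above the separated molecules at ωB97M-V/def2-TZVP//B3LYP-D3(BJ)/def2-SVP in the gas phase. Move on to enthalpy and the calculation gives a 15.5 kcal/mol barrier in enthalpy above the separated molecules at ωB97M-V/def2-TZVP//B3LYP-D3(BJ)/def2-SVP in the gas phase. And free energy? Here the computed value is a 29.6 kcal/mol barrier in free energy (harmonic, 1 atm) above the separated molecules at ωB97M-V/def2-TZVP//B3LYP-D3(BJ)/def2-SVP in the gas phase. Treat the low modes differently and you read a 30.1 kcal/mol barrier in free energy (low modes after Grimme, 1 atm) above the separated molecules at ωB97M-V/def2-TZVP//B3LYP-D3(BJ)/def2-SVP in the gas phase.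

One choice remains within free energy. The standard state of a free energy for dissolved species is the reference concentration, one mole per litre by convention, at which every species is counted. With that state the harmonic value is a 27.7 kcal/mol barrier in free energy (harmonic, 1 M) above the separated molecules at ωB97M-V/def2-TZVP//B3LYP-D3(BJ)/def2-SVP in the gas phase, and its counterpart is a 28.2 kcal/mol barrier in free energy (low modes after Grimme, 1 M) above the separated molecules at ωB97M-V/def2-TZVP//B3LYP-D3(BJ)/def2-SVP in the gas phase.

Now hold the kind of energy fixed and change the level. What do the same geometries give? Side by side, keeping the structures of the saddle point and of the minima on both sides as B3LYP-D3(BJ)/def2-SVP gave them, the barrier in electronic energy above the separated molecules in the gas phase is 11.2 kcal/mol at B3LYP-D3(BJ)/def2-SVP, 21.0 kcal/mol at B3LYP/6-31G(d), 14.4 kcal/mol at B3LYP-D3(BJ)/def2-TZVP, 9.9 kcal/mol at PBE0-D3(BJ)/def2-TZVP and 14.9 kcal/mol at ωB97M-V/def2-TZVP. As shifts against the geometry's own level, set against B3LYP-D3(BJ)/def2-SVP, B3LYP/6-31G(d)//B3LYP-D3(BJ)/def2-SVP raises the barrier, counted from the separated molecules, by 9.9 kcal/mol, both in electronic energy in the gas phase. Next, set against B3LYP-D3(BJ)/def2-SVP, B3LYP-D3(BJ)/def2-TZVP//B3LYP-D3(BJ)/def2-SVP raises the barrier, counted from the separated molecules, by 3.2 kcal/mol, both in electronic energy in the gas phase. For the remaining hybrid, set against B3LYP-D3(BJ)/def2-SVP, PBE0-D3(BJ)/def2-TZVP//B3LYP-D3(BJ)/def2-SVP lowers the barrier, counted from the separated molecules, by 1.2 kcal/mol, both in electronic energy in the gas phase.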